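What can be read off the drawing before anything is computed? The reaction as drawn is `O=[c:5]1[o:9][n:8][c:7](-[c:1]2ccccn2)[o:2]1>>O=[C:5]=[O:9].c1cc[c:1]([N:8]=[C:7]=[O:2])nc1`. In `O=[c:5]1[o:9][n:8][c:7](-[c:1]2ccccn2)[o:2]1`, C7 stands in the ring between O2 and N8, and it carries the 2-pyridyl group through C1. The ring nitrogen of that group sits next to C1. The second member, `O=[c:5]1[o:9][n:8][c:7](-[c:1]2c(F)c(F)c(F)c(F)c2F)[o:2]1`, has the same ring and carries a pentafluorophenyl group on C7, with fluorine on every other ring carbon of that group. The one change therefore sits directly on the reacting atoms: C1 belongs to the group that varies, and C7 is the atom that holds it. C1-N8 forms, while C1-C7, N8-O9 and C5-O2 break.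

What should the change do to the barrier? The forecaster pictured the group moving from C7 to N8 with its bonding pair. It reasoned that C1 would act as an internal nucleophile toward an electron-deficient N8. The forecaster argued that five fluorine atoms would make C1 a poor donor and would push the barrier up. It expected a far milder withdrawal from the 2-pyridyl group. The forecaster concluded that the 2-pyridyl member would have the lower barrier; it reasoned that the shared loss of carbon dioxide would keep the gap limited. Energies are given in electronic energy at ωB97M-V/def2-TZVP//B3LYP-D3(BJ)/def2-SVP in the gas phase, unless something else is named, and a barrier is counted from the reactant at its lowest located minimum. The blind forecast that the 2-pyridyl member would have the lower barrier does not hold: the barrier in electronic energy above the reactant at its lowest located minimum at ωB97M-V/def2-TZVP//B3LYP-D3(BJ)/def2-SVP in the gas phase for the pentafluorophenyl member, 40.4 kcal/mol, is lower than that for the 2-pyridyl member, 44.8 kcal/mol. The blind forecast of 3.0 kcal/mol for the gap by which the 2-pyridyl member would lie below the other, both barriers taken in electronic energy above the reactant at its lowest located minimum at ωB97M-V/def2-TZVP//B3LYP-D3(BJ)/def2-SVP in the gas phase, came out 7.4 kcal/mol too large.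

How far apart do the two barriers stand? In the calculation, the barrier in electronic energy above the reactant at its lowest located minimum at ωB97M-V/def2-TZVP//B3LYP-D3(BJ)/def2-SVP in the gas phase of the pentafluorophenyl member lies 4.4 kcal/mol below that of the 2-pyridyl member.

What has to be known next is how each saddle point is built. The bond orders are of Wiberg's kind, in the IAO basis, at B3LYP-D3(BJ)/def2-SVP. Where along the path do the saddle points lie? The transition state is central in both members. The optimised structure of the 2-pyridyl member has 2.17 Å for C1-N8 and 1.55 Å for C1-C7 and 1.93 Å for N8-O9 and 2.12 Å for C5-O2 at the transition state of the 2-pyridyl member. The pentafluorophenyl member has 2.14 Å for C1-N8 and 1.52 Å for C1-C7 and 1.88 Å for N8-O9 and 2.17 Å for C5-O2 at the transition state of the pentafluorophenyl member.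

Do the bonds at C1, the carbon of the varied group, differ between the members? The two members are about the same in the C1-N8 distance, the C1-C7 distance, the share of its change in bond order that C1-N8 has made, the share of its change in bond order that C1-C7 has made, the share of its change in bond order that N8-O9 has made and the share of its change in bond order that C5-O2 has made, all at the transition state. The remaining lengths need asking about one at a time. For N8-O9, N8-O9 at the transition state of the 2-pyridyl member, 1.93 Å, is longer than that bond at the transition state of the pentafluorophenyl member, 1.88 Å. For C5-O2, C5-O2 at the transition state of the 2-pyridyl member, 2.12 Å, is shorter than that bond at the transition state of the pentafluorophenyl member, 2.17 Å.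

How do the bonds stand against one another within each structure? At the transition state of the 2-pyridyl member, C1-N8 is less advanced than N8-O9, and at the transition state of the 2-pyridyl member, C5-O2 is further along than C1-N8. In the same structure, at the transition state of the 2-pyridyl member, C1-C7 is less advanced than N8-O9, and at the transition state of the 2-pyridyl member, C1-C7 is less advanced than C5-O2. Now the other structure. N8-O9 is further along than C1-N8 at the transition state of the pentafluorophenyl member, and N8-O9 is further along than C1-C7 at the transition state of the pentafluorophenyl member. For its remaining bond, C5-O2 is further along than N8-O9 at the transition state of the pentafluorophenyl member.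

And where does the step end, once the two products have separated? The reaction energy in electronic energy between the separate, relaxed molecules of the two sides at ωB97M-V/def2-TZVP//B3LYP-D3(BJ)/def2-SVP in the gas phase for the pentafluorophenyl member, -42.6 kcal/mol, is higher than that for the 2-pyridyl member, -44.5 kcal/mol.

Does the order of the barriers survive a look at the level used for the geometries? The calculation has it that the barrier in electronic energy above the reactant at its lowest located minimum at B3LYP-D3(BJ)/def2-SVP in the gas phase for the 2-pyridyl member, 41.5 kcal/mol, is higher than that for the pentafluorophenyl member, 37.5 kcal/mol.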